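`Cl[C:2]1=[CH:1][CH2:3][CH2:5][CH:12]=[CH:13]1.Cl[C:6]#[CH:7]`

A chlorine sits on C2 of the six-membered ring in `Cl[C:2]1=[CH:1][CH2:3][CH2:5][CH:12]=[CH:13]1`. C2 is double-bonded to C1 and singly bonded to C13, and C13 is double-bonded to C12. The two remaining ring carbons, C3 and C5, are bonded to each other: C3 stands next to C1 and carries H3, and C5 stands next to C12 and carries H5. So the chlorine-bearing carbon C2 lies two ring bonds from C3 and three ring bonds from C5. In the other reactant, `Cl[C:6]#[CH:7]`, C6 and C7 are joined by a triple bond; C6 bears a chlorine and C7 a hydrogen.

Drawn as a whole, the reaction is `Cl[C:2]1=[CH:1][CH2:3][CH2:5][CH:12]=[CH:13]1.Cl[C:6]#[CH:7]>>Cl[c:2]1[cH:1][cH:3][cH:5][cH:12][cH:13]1.Cl[CH:6]=[CH2:7]`. The step drawn here, read from left to right, is a transfer of two hydrogens from a cyclohexadiene to an alkyne, drawn as one step. Two bonds form, H3-C7 and H5-C6, and two break, H3-C3 and C5-H5. H3 moves from C3 to C7, and H5 moves from C5 to C6. C7-C6 is drawn triple on the left and double on the right, and the ring ends as that of `Clc1ccccc1`, with `C=CCl` beside it. What stays open can be put as questions: how high is the climb, where does the transition state lie, and do these four bonds change together or one after the other?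

Before the path, a word on the numbers. Energies are given in electronic energy at B3LYP-D3(BJ)/def2-SVP in the gas phase and a barrier is counted from the complex of the two partners, unless something else is named. Charges are IAO charges and bond orders are Wiberg bond orders in the IAO basis. Look at H3 on C3 and H5 on C5: the point at 27% of the stretch of the path in which the bonds change has an electronic energy at B3LYP-D3(BJ)/def2-SVP in the gas phase of 21.9 kcal/mol above the complex of the two partners, with 1.75 Å for H3-C7 (bond order 0.11), 1.75 Å for H5-C6 (0.11), 1.12 Å for H3-C3 (0.81), 1.12 Å for C5-H5 (0.82).

Where along the path does the transition state lie? The transition state is reached at 45% of the stretch of the path in which the bonds change. The climb to it comes out as a 26.4 kcal/mol barrier above the complex of the two partners, in electronic energy at B3LYP-D3(BJ)/def2-SVP in the gas phase. Beside it stands a 35.7 kcal/mol barrier above the complex of the two partners, in electronic energy at ωB97M-V/def2-TZVP//B3LYP-D3(BJ)/def2-SVP in the gas phase.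

How far have the bond changes come at that point? Judged by how far the bond changes have come at the transition state, 31% on average (under 40% early, over 60% late), the transition state is early; the per cent of the stretch says where it lies on the way, which is another measure.

Do the two bonds at H3, H3-C3 and H3-C7, stand level at the transition state? At the transition state, H3-C3 and H3-C7 are about equally far along.

Do H3-C7 and H5-C6 change together or one after the other? Along the path H3-C7 and H5-C6 change together. And the two that break, H3-C3 and C5-H5? Along the path H3-C3 and C5-H5 change together. Along the path the bonds change in one stage.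

Next look at the former H3 on C7 and the former H5 on C6: the point at 96% of the stretch of the path in which the bonds change has an electronic energy at B3LYP-D3(BJ)/def2-SVP in the gas phase of 32.3 kcal/mol below the complex of the two partners, with 1.09 Å for H3-C7 (bond order 0.90), 1.07 Å for H5-C6 (0.87), 1.94 Å for H3-C3 (0.04), 1.74 Å for C5-H5 (0.07). At 96% of that stretch the path is not yet at its end: the energy there lies 29.7 kcal/mol above the minimum at the product end of the path. The calculation gives a reaction energy of -62.0 kcal/mol between the minima at the two ends of the path, in electronic energy at B3LYP-D3(BJ)/def2-SVP in the gas phase.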